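`C[O:2][C@@H:7](C)[C@H:9](N)[CH2:4]C`

Notes to self on a double shift. C7 carries the methoxy group through O2, plus a methyl group and a hydrogen. Its neighbour C9 carries the amino group, a hydrogen and the ethyl group through C4. The reaction as drawn: `C[O:2][C@@H:7](C)[C@H:9](N)[CH2:4]C>>C[O:2][C@H:9](N)[C@@H:7](C)[CH2:4]C`. Reading the two sides against each other, the methoxy group and the ethyl group trade places: C7-C4 and C9-O2 form, C9-C4 and C7-O2 break. The reacting atoms make a ring of four atoms at the transition state.

From the structures one would expect the two groups to cross the bond between these carbons through a single transition state. The forecaster reasoned that two sigma bonds would have to give way partly at once, and it judged the barrier from that cost. Oxygen should bridge two carbons more comfortably than an alkyl carbon, so the methoxy group should begin its transit first. The forecaster expected C7-O2 to stretch first, with oxygen leaning toward C9. Only once that bridge was established should C9-C4 loosen, so the path should run in two stages. The forecaster reasoned that the exchange swapped like bond types, so the transition state should sit near the middle of the path.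

Ground rules for these notes: what follows is electronic energy at B3LYP-D3(BJ)/def2-SVP in the gas phase wherever nothing else is named, with each barrier counted from the minimum at the reactant end of the path. Also, by bond order is meant the Wiberg bond order in the IAO basis.

Where does the transition state lie? The transition state comes at 40% of the stretch of the path in which the bonds change. Looking at the four bonds around C7 and C9, at 40% of the stretch of the path in which the bonds change the electronic energy at B3LYP-D3(BJ)/def2-SVP in the gas phase is 87.0 kcal/mol above the minimum at the reactant end of the path, with C7-C4 at 2.12 Å (bond order 0.39), C9-O2 at 2.35 Å (0.11), C9-C4 at 2.26 Å (0.28), C7-O2 at 2.07 Å (0.27). Of the two breaking bonds, at the transition state, C7-O2 and C9-C4 are about equally far along. The guess that C9-C4 would loosen only once the oxygen bridge was established does not hold: C9-C4 is already mostly broken while C9-O2 has barely begun to form. For the position of the saddle point, the blind forecast that the transition state would be central holds: the four forming and breaking bonds have made 49% of their change in bond order at the transition state, on average: by that measure (under 40% early, over 60% late) it is central; where it lies on the way, in per cent of the stretch, is another measure.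

How high is the climb? The calculation gives a barrier of 92.5 kcal/mol in electronic energy above the minimum at the reactant end of the path at ωB97M-V/def2-TZVP//B3LYP-D3(BJ)/def2-SVP in the gas phase. Along the path itself stands a barrier of 87.0 kcal/mol in electronic energy above the minimum at the reactant end of the path at B3LYP-D3(BJ)/def2-SVP in the gas phase. The blind forecast of 52.0 kcal/mol for the barrier in electronic energy above the minimum at the reactant end of the path at B3LYP-D3(BJ)/def2-SVP in the gas phase was 35.0 kcal/mol too low.

Which of the two bonds to O2 changes first? The blind forecast that C7-O2 would change before C9-O2 along the path holds: along the path C7-O2 changes before C9-O2. In numbers, C7-O2 is half changed at 30% of the stretch of the path in which the bonds change, while C9-O2 is half changed at 69% of that stretch. On the shape of the path: the blind forecast that the path would run in two stages does not hold: along the path the bonds change in one stage.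

Then, with C9-O2 in view, at 74% of the stretch of the path in which the bonds change the electronic energy at B3LYP-D3(BJ)/def2-SVP in the gas phase is 42.7 kcal/mol above the minimum at the reactant end of the path, with C7-C4 at 1.65 Å (bond order 0.94), C9-O2 at 2.09 Å (0.51), C9-C4 at 2.44 Å (0.02), C7-O2 at 2.44 Å (0.01). The point at 74% of that stretch is not the path's end: its energy stands 48.1 kcal/mol above the minimum at the product end of the path. The step has a reaction energy in electronic energy between the minima at the two ends of the path at B3LYP-D3(BJ)/def2-SVP in the gas phase that comes to -5.4 kcal/mol.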